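Which groups sit on the reacting atoms? In `C[Si](C)(C)O[CH2:3][CH2:8][O:2][CH:9]=[O:7]`, C3 carries the oxygen of a trimethylsilyl ether, C8 and two hydrogens, one of them H3. C8 is a methylene carbon bonded to O2, the ester oxygen of a formate. O2 is joined to C9, and C9 bears the carbonyl oxygen O7 and one hydrogen.

What does the drawn reaction make of this? It reads `C[Si](C)(C)O[CH2:3][CH2:8][O:2][CH:9]=[O:7]>>C[Si](C)(C)O[CH:3]=[CH2:8].[O:2]=[CH:9][OH:7]`.

As drawn, from left to right, this step is an ester pyrolysis (syn elimination of an acid from a carboxylic or carbonic ester).

Which molecules stand on the product side? There are two. The first, `C[Si](C)(C)O[CH:3]=[CH2:8]`, is the trimethylsilyl ether of vinyl alcohol: C3 bears the ether oxygen, and C8 is a methylene end. The second, `[O:2]=[CH:9][OH:7]`, is formic acid, in which O2 is the carbonyl oxygen and O7 the hydroxyl oxygen.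

Which bonds are new, and which are gone? H3 passes from C3 to O7: H3-O7 is the new bond, and H3-C3 breaks. C8-O2 breaks as well. C3-C8 rises to a double bond. O2-C9 rises to a double bond, and C9-O7 drops to a single bond.

Which atoms make up the ring of the transition state? The reacting atoms form a ring of six atoms: C3, C8, O2, C9, O7 and H3.

By reaction energy is meant the difference between the separate, relaxed molecules of the two sides; electronic energies in the gas phase are used throughout; both levels are run on one set of geometries, from B3LYP-D3(BJ)/def2-SVP.

From B3LYP-D3(BJ)/def2-SVP to B3LYP-D3(BJ)/def2-TZVP this step's reaction energy goes from 16.5 kcal/mol to 11.5 kcal/mol: a shift of -5.0 kcal/mol.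

Among the 220 steps counted for this class, the median shift is -5.3 kcal/mol and eight of ten fall between -6.3 kcal/mol and -4.7 kcal/mol; among those counted, this step lies inside that span.

Given a further step of the class, take 5.3 kcal/mol off the value at B3LYP-D3(BJ)/def2-SVP, and the result estimates its reaction energy at B3LYP-D3(BJ)/def2-TZVP, give or take 1.0 kcal/mol, as far as that span reaches from the median; it is the shift's spread that the margin measures: how near either level comes to the true value is another matter.

On this step: 16.5 kcal/mol less 5.3 kcal/mol gives 11.2 kcal/mol; at B3LYP-D3(BJ)/def2-TZVP the calculation gives 11.5 kcal/mol; the difference, 0.3 kcal/mol, is inside the margin.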